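`C[C@H:3]1[CH:6]=[C:4](C2CCC2)[CH2:5][S:7]1(=O)=O`

A methyl group on C3 and a cyclobutyl group on C4 are the two substituents to note in `C[C@H:3]1[CH:6]=[C:4](C2CCC2)[CH2:5][S:7]1(=O)=O>>C/[CH:3]=[CH:6]/[C:4](C1CCC1)=[CH2:5].O=[S:7]=O`. The step drawn here, read from left to right, is a cheletropic loss of sulfur dioxide from a 3-sulfolene to a diene.

Start with the left side, `C[C@H:3]1[CH:6]=[C:4](C2CCC2)[CH2:5][S:7]1(=O)=O`. It is a five-membered ring of four carbons and one sulfur. The sulfur, S7, carries two oxygens, each drawn with a double bond, and it is bonded to two ring carbons, C3 and C5. C3 bears the methyl group and one hydrogen, and it is drawn as a stereocentre. C5 is a plain methylene carbon with two hydrogens and no substituent. The two carbons on sulfur therefore differ: one carries a methyl group, the other carries none.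

The ring double bond runs between C6 and C4. C6 stands next to C3 and bears one hydrogen. C4 stands next to C5, bears no hydrogen and carries the cyclobutyl group through a single bond. That group is a four-membered carbon ring, and none of its bonds is among those that change. The methyl group thus sits on a carbon bonded to sulfur, and the cyclobutyl group sits on an alkene carbon one atom away from sulfur.

Now the changes, read from left to right. Two bonds break: C3-S7 and C5-S7. The sulfur leaves with both its oxygens as `O=S=O`. No bond forms between atoms that were apart, and the chain of C3, C6, C4 and C5 stays connected throughout. Three bonds in that chain change their drawn order. C3-C6 rises to a double bond, C4-C5 rises to a double bond, and C6-C4 drops to a single bond.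

What remains is the diene `[CH2:5]=[C:4](/[CH:6]=[CH:3]/C)C1CCC1`. C5 is now its terminal methylene end, and C4 still carries the cyclobutyl group. C3, at the other end, still carries the methyl group, and the C3-C6 double bond is drawn trans. C3 is no longer a stereocentre in this product.

How far a bond has come means the share that it has made of its change in Wiberg bond order between the path's two ends; energies are electronic, at B3LYP-D3(BJ)/def2-SVP, in the gas phase, counted from the minimum at the reactant end of the path. The barrier comes to 18.7 kcal/mol, the reaction energy to +1.2 kcal/mol. At the saddle point C3-S7 measures 2.48 Å (bond order 0.26) and C5-S7 measures 2.13 Å (bond order 0.46). There the two breaking bonds have come 53% of their way on the mean; in its class, 408 steps computed alike, the median is 54% and eight of ten lie between 50% and 58%: this step lies inside that span. These steps split at their median reaction energy, +1.1 kcal/mol: the half with the lower reaction energies has its saddle points at a median of 54%, the other half at 55%: within a point of each other: in this class the two halves do not part; this step is of the half with the higher reaction energies. Beside two other classes computed alike, from the most downhill on, each with its median reaction energy and the median of how far the bonds have come at its saddle points: a Curtius rearrangement, 165 steps: -47.7 kcal/mol, 35%; a 6 pi electrocyclic ring closure, 174 steps: -22.7 kcal/mol, 40%; this step's class, 408 steps: +1.1 kcal/mol, 54%. On a next step of this step's class allow for 4 points to either side of the class's median: eight of ten or more of its steps lie within that. With the geometries unchanged, a better level, ωB97M-V/def2-TZVP, gives this step a barrier of 33.3 kcal/mol and a reaction energy of +13.9 kcal/mol. At ωB97M-V/def2-TZVP the median reaction energy for this step's class would be about +14 kcal/mol in place of +1.1 kcal/mol. At ωB97M-V/def2-TZVP the median reaction energy for the Curtius rearrangement would be about -56 kcal/mol in place of -47.7 kcal/mol.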